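`C[C@H](OC(C)(C)C)[CH:5]=[O+:8][BH3-:7]`

You have one bond to make here, H7-C5, and one to break, B7-H7, and this is the drawing that holds them: `C[C@H](OC(C)(C)C)[CH:5]=[O+:8][BH3-:7]>>C[C@H](OC(C)(C)C)[CH2:5][O:8][BH2:7]`. The step drawn here, read from left to right, is a hydride shift from boron to carbon in the Lewis adduct of a borane and a carbonyl compound. What is the molecule on the left? It is an aldehyde with boron bonded to its carbonyl oxygen. C5 carries one hydrogen and a double bond to O8, and O8 has a formal positive charge. B7 carries three hydrogens, H7 among them, and a formal negative charge. What stands on the other side of C5? A carbon that bears a methyl group, a hydrogen and a tert-butoxy group. Now read across to the right. H7 passes from B7 to C5, which then bears two hydrogens. C5-O8 drops to a single bond. And the molecule on the right? It is a neutral alkoxyborane: O8 links the methylene carbon C5 to B7, B7 has two hydrogens, and neither O8 nor B7 carries a formal charge. All barriers rest on electronic energies from B3LYP-D3(BJ)/def2-SVP; as its zero a barrier has the reactant at its lowest located minimum; the structures are the gas-phase ones throughout, and a solvent model is laid on them in single-point calculations. The barrier of this step is 15.4 kcal/mol in the gas phase, 17.2 kcal/mol in a conductor-like polarizable continuum model of acetonitrile; the shift with the change of medium is +1.8 kcal/mol. Taking the 257 counted steps of the class together, the median shift of the barrier is +2.8 kcal/mol; eight of ten lie between +2.0 kcal/mol and +3.4 kcal/mol; this step is one of the counted; it lies below that span. Where a further step of this class comes in, its barrier in the gas phase plus 2.8 kcal/mol stands for the one in the conductor-like model of acetonitrile, in most cases within 0.8 kcal/mol (so far does the span reach from its median); the margin is as wide as the shift scatters in the class and says nothing of a model's accuracy. With this step's own numbers the rule reads 15.4 kcal/mol plus 2.8 kcal/mol, or 18.2 kcal/mol; in the conductor-like model of acetonitrile the calculation finds 17.2 kcal/mol, and that leaves 1.0 kcal/mol, outside the margin; the barrier in the gas phase, left as it is, lies 1.8 kcal/mol from the value computed in the conductor-like model of acetonitrile.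

How often such an estimate holds was counted on some computed cases of the class; for further cases it may hold less often.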